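`CC(C)(C)[C:2]([O:8][CH2:9][CH:7]=[CH2:1])=[S:3]>>CC(C)(C)[C:2](=[O:8])[S:3][CH2:1][CH:7]=[CH2:9]`

`FC(F)(F)[C:2]([O:8][CH2:9][CH:7]=[CH2:1])=[S:3]>>FC(F)(F)[C:2](=[O:8])[S:3][CH2:1][CH:7]=[CH2:9]`

As drawn, from left to right, either reaction is a [3,3] rearrangement of an O-allylic thiono compound to the S-allylic thiolo compound, drawn as one step.

The two structures differ at a single position: C2 carries a tert-butyl group in the tert-butyl member and a trifluoromethyl group in the trifluoromethyl member, and every other atom of the drawing is common to both. Each reactant has C2 joined to S3 by a double bond and to O8 by a single bond. O8 bears an allyl chain, in which the methylene carbon C9 is bonded to C7, and C7 is joined by a double bond to the terminal carbon C1. In both reactions S3-C1 forms and O8-C9 breaks. C2-O8 rises to a double bond, S3-C2 drops to a single bond, C9-C7 rises to a double bond, and C7-C1 drops to a single bond. At the transition state S3, C2, O8, C9, C7 and C1 form a ring of six atoms, a boat in both members. The changed group stands on C2, which is itself an end of neither S3-C1 nor O8-C9; it sits next to S3, which gains a bond, and next to O8, which loses one. Each product has a carbon-oxygen double bond at C2, and S3 links C2 to the allyl chain through C1, with C9 as the new terminal carbon.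

A gap is called only where it is larger than 1.0 kcal/mol; both members' barriers are counted from the reactant at its lowest located minimum; all barriers here are electronic energies in the gas phase; both levels are asked on one set of geometries, optimised at B3LYP-D3(BJ)/def2-SVP.

At B3LYP-D3(BJ)/def2-SVP, the tert-butyl member has a barrier of 27.6 kcal/mol and the trifluoromethyl member one of 24.9 kcal/mol: the trifluoromethyl member has the lower one, by 2.7 kcal/mol.

At ωB97M-V/def2-TZVP one finds a barrier of 33.0 kcal/mol for the tert-butyl member and of 29.4 kcal/mol for the trifluoromethyl member; the trifluoromethyl member's is the lower by 3.6 kcal/mol.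

From B3LYP-D3(BJ)/def2-SVP to ωB97M-V/def2-TZVP the tert-butyl member's barrier moves by +5.4 kcal/mol and the trifluoromethyl member's by +4.5 kcal/mol; with its sign, as the trifluoromethyl member's barrier less the tert-butyl member's, the gap reads -2.7 kcal/mol and then -3.6 kcal/mol: a move of 0.9 kcal/mol.

For the 143 pairs counted in this class, which 121 reactions make up, 5.1 kcal/mol is the median size of a barrier's move and 0.4 kcal/mol that of a gap's; eight of ten gaps move by 0.8 kcal/mol or less; 79 of the pairs have a gap that is called at B3LYP-D3(BJ)/def2-SVP: at ωB97M-V/def2-TZVP the order is kept in 68 of these, turned round in none and too close to call in 11; this pair is among those counted.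

Turning to a further pair of the class, the gap at B3LYP-D3(BJ)/def2-SVP stands for the gap at ωB97M-V/def2-TZVP, give or take 0.8 kcal/mol in eight cases of ten; a barrier by itself moves by 5.1 kcal/mol in the median, at least twice as far as a gap (0.4 kcal/mol); these numbers are on the change of level alone, not on how true either level is.

Worked on this pair: a move of 0.9 kcal/mol, beyond the 0.8 kcal/mol that eight of ten keep; the order of the two holds, with the trifluoromethyl member the lower at B3LYP-D3(BJ)/def2-SVP as at ωB97M-V/def2-TZVP.

How often such an estimate holds was counted on some computed cases of the class; for further cases it may hold less often.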